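How does this open chain turn into a ring with three nitrogens in a row, and how high is the barrier on the way?

That is a fine thing to work through slowly, so let us take the atoms one at a time. We begin at the reactant end of the path, where the atoms stand as on the left of this scheme: `COC(=O)[C:8](/[CH:1]=[N:5]/c1cccc([N+](=O)[O-])c1)=[N+:2]=[N-:7]>>COC(=O)[c:8]1[cH:1][n:5](-c2cccc([N+](=O)[O-])c2)[n:7][n:2]1`. As drawn, from left to right, this step is a ring closure of an alpha-diazoimine to a 1,2,3-triazole.

Read the left side with me. C8 carries the ester group and is bonded to C1 and to N2. N2 bears a formal positive charge, and N7, bonded only to N2, bears a formal negative charge. C1 carries one hydrogen and is double-bonded to N5, and N5 carries a benzene ring with a nitro group in the meta position. Now walk along the chain: N7, N2, C8, C1, N5. Its two ends are N7 and N5, so joining them closes a ring. The molecule on the right has a five-membered ring of two carbons and three nitrogens, with the ester group and the nitrophenyl group on it. N5-N7 is the new bond. Keep an eye on C1-C8, N5-C1, N2-C8 and N2-N7 as well: each is drawn differently on the two sides, C1-C8 as a single bond on the left, N5-C1, N2-C8 and N2-N7 as double bonds there, and each is a ring bond on the right.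

Two conventions for our walk along the path. What follows is electronic energy at B3LYP-D3(BJ)/def2-SVP in the gas phase wherever nothing else is named, with each barrier counted from the minimum at the reactant end of the path. In the same way, bond orders are Wiberg bond orders in the IAO basis.

Now watch the pair N5 and N7: at 24% of the stretch of the path in which the bonds change the electronic energy at B3LYP-D3(BJ)/def2-SVP in the gas phase is 7.6 kcal/mol above the minimum at the reactant end of the path, with N5-N7 at 2.36 Å (bond order 0.23).

Where does the transition state lie? The transition state lies at 38% of the stretch of the path in which the bonds change. Judged by how far the bond changes have come, the transition state is early.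

How high is that saddle point? The calculation gives a barrier in electronic energy above the minimum at the reactant end of the path at B3LYP-D3(BJ)/def2-SVP in the gas phase that comes to 7.9 kcal/mol. Beside it stands a barrier in electronic energy above the minimum at the reactant end of the path at ωB97M-V/def2-TZVP//B3LYP-D3(BJ)/def2-SVP in the gas phase that comes to 10.5 kcal/mol. The path has a single stage.

Now return to the pair N5 and N7: at 98% of the stretch of the path in which the bonds change the electronic energy at B3LYP-D3(BJ)/def2-SVP in the gas phase is 6.0 kcal/mol below the minimum at the reactant end of the path, with N5-N7 at 1.45 Å (bond order 1.10). At 98% of that stretch the path is not yet at its end: the energy there lies 6.0 kcal/mol above the minimum at the product end of the path. The step has a -12.0 kcal/mol reaction energy in electronic energy between the minima at the two ends of the path at B3LYP-D3(BJ)/def2-SVP in the gas phase.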